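I start with what is drawn. `[CH:8]1=[CH:9]C[CH:2]=[CH:7]1` is a five-membered ring, and no ring atom carries a group. C9 is double-bonded to C8. C7 is double-bonded to C2. C8 and C7 are joined by a single bond. One saturated ring carbon closes the ring between C9 and C2. That makes C9 and C2 the two ends of the diene. Now the partner, `[CH2:6]=[CH:5]C(=O)NC`. C5 is double-bonded to C6. C5 carries the amide group: a carbonyl carbon bonded to a nitrogen, and that nitrogen bears one methyl group and one hydrogen. C6 is a bare methylene end. The amide group is the one substituent among the reacting atoms, and it stands on C5.

Next I pair the ends. C9-C6 forms. C2-C5 forms. So two new bonds appear. C8-C7 rises to a double bond. C9-C8, C7-C2 and C6-C5 each drop to a single bond. The saturated ring carbon stays joined to C9 and C2 and becomes a one-atom bridge. I am sure of that much from the drawings alone.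

Is there a fork? Yes, and it lies in the name of the path, with the bond changes the same on both. One path is endo and ends in `CNC(=O)[C@H]1C[C@H]2C=C[C@@H]1C2`. The other is exo and ends in `CNC(=O)[C@H]1C[C@@H]2C=C[C@H]1C2`. The two drawn products have the same connections and differ in stereochemistry.

Before any number, I set down a blind forecast. The forecaster reasoned that the endo path would place the carbonyl carbon and oxygen beneath C7 and C8. It thought that this contact would allow overlap between the carbonyl and the diene. It also thought that the partial charges of the carbonyl would attract the diene. The forecaster argued that the exo path would lose this contact and would set the amide over the methylene bridge. The forecaster judged that an amide should behave like an ester here. It reasoned that the stacked endo contact would gain extra attraction. The forecaster expected that the endo path would have the lower barrier.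

What follows is electronic energy at ωB97M-V/def2-TZVP on geometries from B3LYP-D3(BJ)/def2-SVP in the gas phase wherever nothing else is named, with each barrier counted from the separated molecules. The blind forecast that the endo path would have the lower barrier does not hold: the barrier in electronic energy above the separated molecules at ωB97M-V/def2-TZVP//B3LYP-D3(BJ)/def2-SVP in the gas phase on the exo path, 13.6 kcal/mol, and that on the endo path, 13.7 kcal/mol, are about the same.

I go to the geometries now. I take the endo path, where the reacting atoms form a ring of six atoms at the transition state. C9-C6 at the endo transition state, 2.10 Å, is shorter than C2-C5, 2.37 Å. I do the same for the other path. On the exo side, C9-C6 at the exo transition state, 2.12 Å, is shorter than C2-C5, 2.35 Å.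

I return to the two barriers and set them against each other. The barrier in electronic energy above the separated molecules at ωB97M-V/def2-TZVP//B3LYP-D3(BJ)/def2-SVP in the gas phase of the endo path and that of the exo path lie 0.1 kcal/mol apart, which counts as about the same. I commit to the plain reading. The exo path and the endo path lie too close to name a winner.

How far along the path do the saddle points stand? I need one definition for that question. By bond order is meant the Wiberg bond order in the IAO basis, at B3LYP-D3(BJ)/def2-SVP. Position comes next: the transition state is early in both paths.

Now I lay the two transition states side by side. The two paths are about the same in the C9-C6 distance, the C2-C5 distance, the mean share of their change in bond order that the two forming bonds have made and the synchronicity, all at the transition state.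

I look past the saddle points to the two products. The reaction energy in electronic energy between the separate, relaxed molecules of the two sides at ωB97M-V/def2-TZVP//B3LYP-D3(BJ)/def2-SVP in the gas phase on the exo path, -30.6 kcal/mol, and that on the endo path, -29.7 kcal/mol, are about the same.

One check remains, with the barriers taken from the geometry step. The barrier in electronic energy above the separated molecules at B3LYP-D3(BJ)/def2-SVP in the gas phase on the exo path, 7.6 kcal/mol, and that on the endo path, 8.2 kcal/mol, are about the same.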